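`C[C:4]1=[C:11](C=O)[C@H:3]2[C:10](=O)[O:6][C@@H:9]1[C:7](C(F)(F)F)=[CH:8]2`

Notes on this step, structures first. C4 carries a methyl group and is double-bonded to C11, which carries the formyl group. C11 is joined to C3, and C3 holds C10, the carbonyl carbon of the lactone. C10 goes on to O6, and O6 sits on C9. C9 lies between C4 and C7; C7 carries the trifluoromethyl group and is double-bonded to C8, and C8 closes back to C3. That makes a six-membered carbon ring, with C10 and O6 as the bridge between C3 and C9. The step as drawn: `C[C:4]1=[C:11](C=O)[C@H:3]2[C:10](=O)[O:6][C@@H:9]1[C:7](C(F)(F)F)=[CH:8]2>>O=[C:10]=[O:6].C[c:4]1[cH:9][c:7](C(F)(F)F)[cH:8][cH:3][c:11]1C=O`

The step drawn here, read from left to right, is a retro-Diels-Alder loss of carbon dioxide from the bicyclic adduct of a 2-pyrone and an alkyne.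

Two bonds break, C3-C10 and C9-O6. C10 and O6 leave in carbon dioxide, and the carbon ring stays behind as a benzene ring bearing the formyl, methyl and trifluoromethyl groups.

The forecaster reasoned that only pi bonds would form between the heavy atoms, so it expected a single concerted fragmentation through one transition state with no intermediate. The forecaster argued that gaining the benzene ring and losing so stable a small molecule would make the step strongly exothermic. It reasoned that such a step should have no late transition state, and it concluded that the transition state would be central. The forecaster judged C9-O6 to be the weaker and more polar of the two bonds. It reasoned that cleaving C9-O6 would leave negative charge on O6 and spread positive character from C9 through C4. It thought that breaking C3-C10 first would put carbanion character on C3. The forecaster concluded that C9-O6 would change before C3-C10. It expected the gain of the benzene ring to lower the barrier, and it argued that two bonds stretching against the ring would still cost energy.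

Now the path. Unless something else is named, an energy here is an electronic energy at B3LYP-D3(BJ)/def2-SVP in the gas phase, and a barrier is counted from the minimum at the reactant end of the path. Charges are IAO charges and bond orders are Wiberg bond orders in the IAO basis.

Watch C3-C10 and C9-O6: 25% into the stretch of the path in which the bonds change, the electronic energy at B3LYP-D3(BJ)/def2-SVP in the gas phase stands at 15.6 kcal/mol above the minimum at the reactant end of the path; C3-C10 is 1.68 Å long (bond order 0.75), C9-O6 is 1.80 Å long (0.62).

Where does the transition state lie? The transition state lies at 37% of the stretch of the path in which the bonds change.

For this saddle point the calculation gives a barrier in electronic energy above the minimum at the reactant end of the path at ωB97M-V/def2-TZVP//B3LYP-D3(BJ)/def2-SVP in the gas phase that comes to 22.2 kcal/mol. The path itself has a barrier in electronic energy above the minimum at the reactant end of the path at B3LYP-D3(BJ)/def2-SVP in the gas phase that comes to 17.9 kcal/mol. The blind forecast of 28.0 kcal/mol for the barrier in electronic energy above the minimum at the reactant end of the path at B3LYP-D3(BJ)/def2-SVP in the gas phase lies 10.1 kcal/mol over the calculated value.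

How far have the breaking bonds moved at that point? The blind forecast that the transition state would be central holds: the two breaking bonds have made 41% of their change in bond order at the transition state, on average: by that measure (under 40% early, over 60% late) it is central; where it lies on the way, in per cent of the stretch, is another measure.

Do C9-O6 and C3-C10 change together or one after the other? The blind forecast that C9-O6 would change before C3-C10 along the path has the numbers leaning in its favour: they put C9-O6 ahead, though not by enough on every measure for a firm call.

The forecast that the path would run in one stage holds: the path runs in one stage.

Back to C3-C10 and C9-O6 once more: 96% into the stretch of the path in which the bonds change, the electronic energy at B3LYP-D3(BJ)/def2-SVP in the gas phase stands at 19.3 kcal/mol below the minimum at the reactant end of the path; C3-C10 is 2.36 Å long (bond order 0.08), C9-O6 is 2.33 Å long (0.03).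

The point at 96% of that stretch is not the path's end: its energy stands 30.7 kcal/mol above the minimum at the product end of the path. Across the step the calculation arrives at a reaction energy of -50.0 kcal/mol in electronic energy between the minima at the two ends of the path at B3LYP-D3(BJ)/def2-SVP in the gas phase.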